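`C[C:9]#[N+:7][CH-:5]/[C:6](C)=[C:2](/c1ccccn1)[CH3:4]`

Let's put two bonds on the board: H4-C9 has to form and H4-C4 has to break, in `C[C:9]#[N+:7][CH-:5]/[C:6](C)=[C:2](/c1ccccn1)[CH3:4]>>C/[CH:9]=[N:7]/[CH:5]=[C:6](/C)[C:2](c1ccccn1)=[CH2:4]`. The step drawn here, read from left to right, is a [1,6] shift of hydrogen from a methyl group, cis to the dipole on the far carbon of the vinyl group, to the nitrile carbon of a C-vinyl nitrile ylide, giving a 2-azatriene.

Let's read the left side atom by atom. C9 bears a methyl group and a triple bond to N7, and N7 is drawn with a positive charge. Its neighbour C5 is drawn with a negative charge. C5 is joined to C6, which bears a second methyl group and a double bond to C2. C2 carries a pyridine ring and C4, the methyl group that gives up H4. On the right side, C4-C2 rises to a double bond, C6-C5 rises to a double bond, C2-C6 drops to a single bond, and N7-C9 drops to a double bond. So H4 has to pass from one end of the chain to the other, and the chain between C4 and C9 has to reorganise in the same step.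

Where does H4 stand between C4 and C9 at the saddle point? In the calculation we begin with H4-C4 measuring 1.11 Å at the reactant end of the path and end with H4-C9 measuring 1.11 Å at the product end of the path. Between these two ends, the saddle point has 1.45 Å for H4-C9 and 1.28 Å for H4-C4 at the transition state.

Lengths of two different bonds call for a second measure, and we fix its meaning now: by bond order is meant the Wiberg bond order in the IAO basis, by charge the IAO charge, at B3LYP-D3(BJ)/def2-SVP. The optimised saddle point has a bond order of 0.37 for H4-C9 at the transition state and a bond order of 0.56 for H4-C4. How far has each bond come? H4-C9 stands at 39% of its change in bond order, and H4-C4 stands at 41% of its change in bond order. H4-C4 and H4-C9 are about equally far along at the transition state.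

What is happening along the chain at that moment? Here we find a bond order of 1.23 for C4-C2 at the transition state and a bond order of 1.34 for C6-C5. Two of the remaining bonds show a bond order of 1.41 for C2-C6 and a bond order of 1.36 for N7-C5. Does the path divide into separate stages? Along the path the bonds change in one stage.

Does the travelling hydrogen carry any charge with it? H4 has a charge of 0.12 e on H4 at the reactant end of the path and a charge of 0.12 e on H4 at the transition state.

Where between the two ends does the saddle point lie? The two forming and breaking bonds have made 40% of their change in bond order on average, and the transition state is early.

How high is the climb? We come to energy now: what follows is electronic energy at PBE0-D3(BJ)/def2-SVP on geometries from B3LYP-D3(BJ)/def2-SVP in the gas phase, with each barrier counted from the minimum at the reactant end of the path, wherever nothing else is named. The calculation gives a barrier of 8.0 kcal/mol above the minimum at the reactant end of the path, in electronic energy at PBE0-D3(BJ)/def2-SVP//B3LYP-D3(BJ)/def2-SVP in the gas phase.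

And where does the step end? The path closes with a reaction energy of -21.7 kcal/mol between the minima at the two ends of the path, in electronic energy at PBE0-D3(BJ)/def2-SVP//B3LYP-D3(BJ)/def2-SVP in the gas phase.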